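What does exchanging the 4-pyridyl group for the 1,3-dioxolan-2-yl group do to the barrier for loss of carbon monoxide from a five-membered ring, and what does the transition state of each member look like?

The two reactants are `[O:7]=[C:3]1[CH:4]=[C:8](c2ccccc2-c2ccncc2)[O:2][C:1]1=[O:6]` and `[O:7]=[C:3]1[CH:4]=[C:8](c2ccccc2C2OCCO2)[O:2][C:1]1=[O:6]`. The five-membered ring holds C1, O2, C8, C4 and C3. C1 carries O6 and C3 carries O7, each as a carbonyl oxygen, while C8 is double-bonded to C4 and carries a benzene ring. On that benzene ring, the carbon next to the point of attachment bears the group that is varied: a 4-pyridyl ring in one member, a 1,3-dioxolan-2-yl ring in the other. The varied group stands on none of the reacting atoms; the benzene ring lies between it and C8. Two bonds break, O2-C1 and C1-C3, and C1 leaves with O6 as carbon monoxide. O2-C8 rises to a double bond, C3-C4 rises to a double bond, C1-O6 rises to a triple bond and C4-C8 drops to a single bond. The organic products are `O=C=CC(=O)c1ccccc1-c1ccncc1` and `O=C=CC(=O)c1ccccc1C1OCCO1`.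

From the structures, the forecaster reasoned that any influence of the group would pass through the benzene ring and through space. It expected an electron-withdrawing group on the benzene ring to weaken the donation of the phenyl group into the five-membered ring and to trim the barrier. The forecaster judged the 4-pyridyl ring to be the stronger inductive withdrawer, and it judged the 1,3-dioxolan-2-yl group to be an inductive acceptor as well. The forecaster concluded that the 4-pyridyl member would sit slightly lower and that the two barriers would count as about the same, with a small gap between them.

Unless something else is named, an energy here is an electronic energy at ωB97M-V/def2-TZVP on geometries from B3LYP-D3(BJ)/def2-SVP in the gas phase, and a barrier is counted from the reactant at its lowest located minimum. The blind forecast that the two barriers would come out about the same does not hold: the barrier in electronic energy above the reactant at its lowest located minimum at ωB97M-V/def2-TZVP//B3LYP-D3(BJ)/def2-SVP in the gas phase for the 1,3-dioxolan-2-yl member, 29.1 kcal/mol, is higher than that for the 4-pyridyl member, 28.0 kcal/mol. On the size of the gap, the blind forecast of 0.6 kcal/mol for the gap between the two barriers in electronic energy above the reactant at its lowest located minimum at ωB97M-V/def2-TZVP//B3LYP-D3(BJ)/def2-SVP in the gas phase came out 0.5 kcal/mol too small. Read from one member to the other, the barrier in electronic energy above the reactant at its lowest located minimum at ωB97M-V/def2-TZVP//B3LYP-D3(BJ)/def2-SVP in the gas phase of the 4-pyridyl member lies 1.1 kcal/mol below that of the 1,3-dioxolan-2-yl member.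

What happens at the transition state of each member? The bond orders are of Wiberg's kind, in the IAO basis and the charges are IAO charges, at B3LYP-D3(BJ)/def2-SVP. The bonds to ask about are the two that break at C1, O2-C1 and C1-C3, and the charges to ask about are those on O2, C1 and C3. For these bonds and atoms, the two members are about the same in the O2-C1 distance, the C1-C3 distance, the charge on O2, the charge on C1 and the charge on C3, all at the transition state. Within each member, the two breaking bonds can then be set against one another. At the transition state of the 4-pyridyl member, C1-C3 is less advanced than O2-C1. The other member has its own reading: at the transition state of the 1,3-dioxolan-2-yl member, O2-C1 is further along than C1-C3. For the position of the saddle point on the path, the transition state is late in both members.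

The step ends in two separate molecules, the organic product and carbon monoxide, and the reaction energy in electronic energy between the separate, relaxed molecules of the two sides at ωB97M-V/def2-TZVP//B3LYP-D3(BJ)/def2-SVP in the gas phase for the 1,3-dioxolan-2-yl member, 14.4 kcal/mol, is higher than that for the 4-pyridyl member, 13.3 kcal/mol. A last look at the pair of barriers: the barrier in electronic energy above the reactant at its lowest located minimum at B3LYP-D3(BJ)/def2-SVP in the gas phase for the 1,3-dioxolan-2-yl member, 29.9 kcal/mol, is higher than that for the 4-pyridyl member, 28.7 kcal/mol.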